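Let us put both reactions on the board before we say a word about either. On the left we have `N[c:9]1[nH][cH:3][c:6](O)[n:2]1>>N[C@@:9]12N[C@@H:3]1[C:6](O)=[N:2]2`, and on the right `C[c:5]1[cH:4]cn[nH:10]1>>C[C@H:5]1[C+:4]=C[N-][NH:10]1`. The left one is the first reaction and the right one is the second reaction, and we keep to those names.

We start on the left, with `N[c:9]1[nH][cH:3][c:6](O)[n:2]1`. What goes in is one five-membered ring made of three carbons and two nitrogens. Walking round it: C9 carries an amino group outside the ring; next comes a ring nitrogen that bears a hydrogen; then C3, a carbon with one hydrogen; then C6, which carries a hydroxyl group; then N2, a bare ring nitrogen that joins back to C9. C9 and C3 are both bonded to the nitrogen that bears the hydrogen, and in the starting molecule they are not bonded to each other. The one new bond is C9-C3, which forms across the ring. Every bond of the old ring is still there at the end. What remains is a shuffle of double bonds along the other side of the ring. C6-C3 drops to a single bond. N2-C6 rises to a double bond. C9-N2 drops to a single bond.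

What comes out is `N[C@@:9]12N[C@@H:3]1[C:6](O)=[N:2]2`. Two small rings now share an edge, a three-membered one and a four-membered one. The shared edge is C9-C3, the new bond. One ring holds C9, C3 and the nitrogen with its hydrogen; the other holds C9, C3, C6 and N2. C9 has four single bonds at the end, to the amino group, to both ring nitrogens and to C3, and both C9 and C3 are now drawn as stereocentres. The amino group, the hydroxyl group and every hydrogen remain on the atom where they began. Counting bonds to hydrogen off the drawing, we get two in the amino group, one on the ring nitrogen, one on C3 and one in the hydroxyl group, five on either side of the arrow.

Each barrier is counted from the minimum at the reactant end of the path; all stand at ωB97M-V/def2-TZVP on geometries from B3LYP-D3(BJ)/def2-SVP in the gas phase. Zero-point and thermal terms come from a frequency calculation at B3LYP-D3(BJ)/def2-SVP, at 298.15 K. The barrier of the first reaction, kind by kind, in kcal/mol: 79.0 (electronic energy), 77.0 (with zero-point energy), 76.8 (enthalpy), 77.1 (free energy, harmonic, 1 atm), 77.2 (free energy, low modes after Grimme, 1 M).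

Now the right-hand board, `C[c:5]1[cH:4]cn[nH:10]1`. Again one five-membered ring goes in, again with three carbons and two nitrogens, though here the two nitrogens are neighbours. C5 carries a methyl group and is bonded to N10, the ring nitrogen that bears a hydrogen, and to C4. C4 carries H4. Beyond C4 comes another ring carbon with its own hydrogen, then a bare nitrogen, which joins to N10. H4 moves over by one position. C4-H4 breaks and C5-H4 forms, and the hydrogen ends on the carbon that already has the methyl group. C5-C4 drops to a single bond. At the saddle point three of the four named atoms, C5, C4 and H4, form a ring, and N10 stands outside it.

At the end stands `C[C@H:5]1[C+:4]=C[N-][NH:10]1`. The ring is still five-membered. C5 now has four single bonds, to the methyl group, to the former H4, to C4 and to N10, and is drawn as a stereocentre. C4 has given up its hydrogen and is drawn with a formal positive charge and a double bond to the neighbouring ring carbon. The nitrogen that was bare is drawn with a formal negative charge, and N10 keeps its hydrogen. The bonds to hydrogen at the start are three in the methyl group, one from C4 to H4, one on the other ring carbon and one on N10, six by our count.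

The barrier of the second reaction, kind by kind, in kcal/mol: 79.9 (electronic energy), 76.9 (with zero-point energy), 76.7 (enthalpy), 77.3 (free energy, harmonic, 1 atm), 77.1 (free energy, low modes after Grimme, 1 M). From 1 atm to 1 M neither free-energy barrier moves: in each reaction one species becomes one saddle point. What is left of the last step once the standard state is set aside, about 0.0 in the first reaction and about -0.2 kcal/mol in the second, is the low modes' treatment after Grimme.

Now the two boards side by side. Both molecules are five-membered rings with two nitrogens, one of which bears a hydrogen, and both end with a ring carbon that has gone over to four single bonds and is drawn as a stereocentre. Beyond that the drawings part in many places. In the first reaction no formal charge is drawn anywhere, and a new carbon-carbon bond turns one ring into two; in the second reaction there is one ring throughout, an atom changes its place, and a plus and a minus are drawn at the end. The first molecule carries an amino and a hydroxyl group, the second a methyl group. In the first molecule a carbon separates the ring nitrogens, in the second they are bonded to each other. Put in the terms we use for sorting, in the second reaction a hydrogen is among the atoms whose bonds form or break, in the first reaction none is; both start from one molecule and end as one.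

For the ring closure set against the hydrogen shift, counted as the first reaction's barrier less the second's, the gap is -0.9 kcal/mol in electronic energy and +0.1 kcal/mol in free energy (low modes after Grimme, 1 M): it has moved by no more than 1.0 kcal/mol. We place the closure of the two small rings in its family: among the 5,257 reactions from one molecule with no hydrogen among the atoms whose bonds form or break the zero-point step has a median of -1.9 and its first and last tenth at -3.3 and -0.8 kcal/mol: the first reaction's, -2.0 kcal/mol, lies between these two tenths. Likewise for the hop of H4 from C4 to C5, the second reaction's zero-point step, -3.0 kcal/mol, lies between the first and the last tenth of the 830 reactions from one molecule, where a hydrogen goes from carbon to carbon: median -3.7, first and last tenth -5.2 and -2.7 kcal/mol. When we set the closure next to the shift, adding zero-point energy moves the second reaction's barrier by -3.0 and the first reaction's by -2.0 kcal/mol: the second reaction's step is the lower by 1.0 kcal/mol. Recall the bonds to hydrogen that we counted off the drawings: above 2,500 cm-1 the first reaction has five modes in the reactant and five at the saddle point, the second six and five; in both the first count equals the number of bonds to hydrogen atoms. C4-H4 is the bond to hydrogen that breaks on the way, and of the two zero-point steps the modes above 2,500 cm-1 give -0.4 in the first reaction and -4.6 kcal/mol in the second, 4.2 kcal/mol apart, the lower in the second reaction; all other modes together give -1.6 in the first and +1.6 kcal/mol in the second. In our pair, the zero-point step is the lower where a hydrogen is among the atoms whose bonds form or break, as in 79 of 100 pairs of this kind. The modes above 2,500 cm-1 are the stretches of the bonds to hydrogen; in the second reaction the hydrogen whose bond breaks has no such stretch at the saddle point, and that stretch's zero-point energy comes off the barrier.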